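Drawn with labels, the reaction is `CCC(=O)[N-:9][N+:3](C)=[CH2:8].CS[C:5]#[CH:1]>>CCC(=O)[N:9]1[N:3](C)[CH2:8][CH:1]=[C:5]1SC`. In the first partner, N9 bears the negative formal charge and a carbonyl group with an ethyl chain on it. Its neighbour N3 bears the positive formal charge and a methyl group, and is double-bonded to the methylene end C8. In the second partner, C5 of the triple bond carries the methylthio group, while C1 carries only hydrogen.

Which bonds have to change? Two bonds form: C8-C1 and N9-C5. As drawn, C8-N3 drops to a single bond and the triple bond C1-C5 is left as a double bond. A five-membered ring results, with the two nitrogens side by side and the methylthio group on the ring carbon next to the nitrogen that holds the carbonyl group.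

As drawn, from left to right, this step is a 1,3-dipolar cycloaddition of an azomethine imine to an alkyne.

The saddle point and the minima on both sides were optimised at B3LYP-D3(BJ)/def2-SVP, and every other level here is a single point on those geometries. How high is the barrier at the geometry's own level, and what does the whole step release? The setting, unless another is named: electronic energy, B3LYP-D3(BJ)/def2-SVP, the gas phase, with a barrier measured from the separated molecules. The climb to the saddle point comes out as a 5.5 kcal/mol barrier at B3LYP-D3(BJ)/def2-SVP in the gas phase, in electronic energy, above the separated molecules. For the whole step, the calculation arrives at a -63.9 kcal/mol reaction energy at B3LYP-D3(BJ)/def2-SVP in the gas phase, in electronic energy, between the separate, relaxed molecules of the two sides.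

What happens when only the basis set changes? This single point yields a 5.0 kcal/mol barrier at B3LYP-D3(BJ)/6-31G(d)//B3LYP-D3(BJ)/def2-SVP in the gas phase, in electronic energy, above the separated molecules. The whole step stands at a -64.5 kcal/mol reaction energy at B3LYP-D3(BJ)/6-31G(d)//B3LYP-D3(BJ)/def2-SVP in the gas phase, in electronic energy, between the separate, relaxed molecules of the two sides. Set against B3LYP-D3(BJ)/def2-SVP, B3LYP-D3(BJ)/6-31G(d)//B3LYP-D3(BJ)/def2-SVP moves the barrier, counted from the separated molecules, by 0.5 kcal/mol: the two values count as about the same; both barriers are in electronic energy in the gas phase.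

The next two levels leave out the dispersion term, with one basis set each. The first of them yields a 13.6 kcal/mol barrier at B3LYP/def2-SVP//B3LYP-D3(BJ)/def2-SVP in the gas phase, in electronic energy, above the separated molecules. Its figure for the whole step is a -54.6 kcal/mol reaction energy at B3LYP/def2-SVP//B3LYP-D3(BJ)/def2-SVP in the gas phase, in electronic energy, between the separate, relaxed molecules of the two sides. Set against B3LYP-D3(BJ)/def2-SVP, B3LYP/def2-SVP//B3LYP-D3(BJ)/def2-SVP raises the barrier, counted from the separated molecules, by 8.1 kcal/mol; both barriers are in electronic energy in the gas phase.

The second of the pair comes to a 13.1 kcal/mol barrier at B3LYP/6-31G(d)//B3LYP-D3(BJ)/def2-SVP in the gas phase, in electronic energy, above the separated molecules. The whole step there is a -55.3 kcal/mol reaction energy at B3LYP/6-31G(d)//B3LYP-D3(BJ)/def2-SVP in the gas phase, in electronic energy, between the separate, relaxed molecules of the two sides. Set against B3LYP-D3(BJ)/def2-SVP, B3LYP/6-31G(d)//B3LYP-D3(BJ)/def2-SVP raises the barrier, counted from the separated molecules, by 7.6 kcal/mol; both barriers are in electronic energy in the gas phase.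

Two levels with other functionals remain. One of them gives a 4.4 kcal/mol barrier at PBE0-D3(BJ)/def2-SVP//B3LYP-D3(BJ)/def2-SVP in the gas phase, in electronic energy, above the separated molecules. For the whole step it gives a -73.0 kcal/mol reaction energy at PBE0-D3(BJ)/def2-SVP//B3LYP-D3(BJ)/def2-SVP in the gas phase, in electronic energy, between the separate, relaxed molecules of the two sides.

The last single point yields a 10.3 kcal/mol barrier at M06-2X/6-311+G(d,p)//B3LYP-D3(BJ)/def2-SVP in the gas phase, in electronic energy, above the separated molecules. Its whole step stands at a -61.4 kcal/mol reaction energy at M06-2X/6-311+G(d,p)//B3LYP-D3(BJ)/def2-SVP in the gas phase, in electronic energy, between the separate, relaxed molecules of the two sides. Set against B3LYP-D3(BJ)/def2-SVP, M06-2X/6-311+G(d,p)//B3LYP-D3(BJ)/def2-SVP raises the barrier, counted from the separated molecules, by 4.8 kcal/mol; both barriers are in electronic energy in the gas phase.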